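`Cl[C:9]1=[CH:4][CH:1]=[CH:7]C1.FC(F)(F)[CH:6]=[O:5]>>FC(F)(F)[C@H:6]1[C@@H:7]2C[C@@:9](Cl)([CH:4]=[CH:1]2)[O:5]1`

`Cl[C:9]1=[CH:4][CH:1]=[CH:7]C1.C[CH:6]=[O:5]>>C[C@H:6]1[C@@H:7]2C[C@@:9](Cl)([CH:4]=[CH:1]2)[O:5]1`

The two reactions shown share their class: either one, taken from left to right as drawn, is a hetero-Diels-Alder reaction of a diene with a heterodienophile.

The trifluoromethyl member and the methyl member share the diene on the left-hand side: a five-membered ring with a chlorine atom on C9, the double bonds C9-C4 and C7-C1, and a methylene carbon linking C7 to C9. Beside the diene stands an aldehyde with the double bond C6-O5. The right-hand side of each reaction is one bridged bicyclic molecule, in which a new six-membered ring runs through C6, C7, C1, C4, C9 and O5. Two bonds form in both reactions: C7-C6 is a new bond, and C9-O5 is a new bond. C6-O5 drops to a single bond, as do C7-C1 and C4-C9, and C1-C4 rises to a double bond. Every pair of atoms bonded on the left-hand side remains bonded on the right-hand side. The one group changed from member to member is the group on C6: trifluoromethyl in the trifluoromethyl member, methyl in the methyl member. On the left-hand side this group is bonded to the aldehyde carbon C6. On the right-hand side it is bonded to the same atom, now a ring carbon joined to C7 and O5. On each side the group sits on an atom whose bonds change.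

The reaction energies compared are electronic ones, for the gas phase; structures are not part of the comparison: reactants and products are those optimised at B3LYP-D3(BJ)/def2-SVP for both levels; for both members the reaction energy is taken between the separate, relaxed molecules of the two sides, right-hand side less left-hand side; which member has the lower, that is the more negative, reaction energy is said only for differences above 1.0 kcal/mol.

At B3LYP-D3(BJ)/def2-SVP the trifluoromethyl member shows a reaction energy of -17.6 kcal/mol, the methyl member one of -9.0 kcal/mol, so that the trifluoromethyl member lies 8.6 kcal/mol lower.

Taken at ωB97M-V/def2-TZVP, the reaction energy is -20.1 kcal/mol in the trifluoromethyl member's case and -12.3 kcal/mol in the methyl member's; the difference comes to 7.8 kcal/mol, and the lower value belongs to the trifluoromethyl member.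

On paper, the methyl member's reaction forwards and the trifluoromethyl member's backwards add up to an exchange, whose energy is the methyl member's reaction energy less the trifluoromethyl member's.

From B3LYP-D3(BJ)/def2-SVP to ωB97M-V/def2-TZVP, -2.5 kcal/mol is the shift of the trifluoromethyl member's reaction energy and -3.3 kcal/mol that of the methyl member's; the difference reads +8.6 kcal/mol at B3LYP-D3(BJ)/def2-SVP and +7.8 kcal/mol at ωB97M-V/def2-TZVP and so changes by 0.8 kcal/mol.

From 1,358 reactions of this class 1,499 pairs were formed and counted: a reaction energy shifts by 1.3 kcal/mol in the median, a difference by 0.5 kcal/mol (sizes only); eight in ten differences change by 1.3 kcal/mol at most; for the 1,075 pairs that can be ranked at B3LYP-D3(BJ)/def2-SVP, the ranking at ωB97M-V/def2-TZVP is the same in 960, reversed in 2 and too close to call in 113; the pairs counted for the class include this pair.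

If a further pair from the class is to be judged, the difference at ωB97M-V/def2-TZVP can be put equal to the one at B3LYP-D3(BJ)/def2-SVP, a rule that is off by 1.3 kcal/mol or less eight times out of ten; the ranking is kept in 960 of 1,075 ranked pairs; for a single reaction energy the median shift is 1.3 kcal/mol: at least twice a difference's 0.5 kcal/mol; the accuracy of either level is not what these counts test.

For this pair the rule is off by 0.8 kcal/mol, a miss within the 1.3 kcal/mol that covers eight pairs in ten; and the trifluoromethyl member keeps the lower reaction energy from B3LYP-D3(BJ)/def2-SVP to ωB97M-V/def2-TZVP.

How often such an estimate holds was counted on some computed cases of the class; for further cases it may hold less often.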